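Ketene plus aldehyde, notes for later. On the ketene side, `O=[C:9]=[CH:7]Cl` carries a chlorine and one hydrogen on C7, and C7 is double-bonded to C9, which carries a carbonyl oxygen and nothing else. On the aldehyde side, `N#Cc1cccc([CH:3]=[O:4])c1` has C3 double-bonded to O4; C3 also carries one hydrogen and an aryl ring, and that ring has a cyano group meta to C3. The whole step as drawn: `O=[C:9]=[CH:7]Cl.N#Cc1cccc([CH:3]=[O:4])c1>>N#Cc1cccc([C@@H:3]2[C@H:7](Cl)[C:9](=O)[O:4]2)c1`.

Now go through what has to change. C3 and O4 are the two ends of one double bond, C7 and C9 the two ends of another, and the product holds neither of these double bonds. The drawn pairing joins C7 to C3 and C9 to O4. The product `N#Cc1cccc([C@H:3]2[O:4][C:9](=O)[C@H:7]2Cl)c1` is a beta-lactone: a four-membered ring of three carbons and one oxygen, with a carbonyl on one ring carbon. Walking round that ring gives C3, C7, C9, O4, and back to C3. C7-C3 forms and C9-O4 forms in the same step, C7-C9 drops to a single bond, and C3-O4 drops to a single bond. No hydrogen moves, nothing leaves, and every atom of both reactants ends up in the product. The chlorine now stands on a ring carbon between C3 and C9. O4 has become the ring oxygen of the lactone, bonded to both C3 and C9. C3 and C7 each carry four different groups in the product, so the drawn product has two stereocentres, and it is drawn as one definite stereoisomer. The aryl ring and its cyano group take part in no bond change; they simply ride along on C3.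

Energies are electronic, at B3LYP-D3(BJ)/def2-SVP; the barrier is counted from the complex of the two partners; each number in a solvent rests on single points at the gas-phase geometries and is set against the gas phase; 0.5 kcal/mol or less counts as about the same. The calculation finds a barrier of 19.6 kcal/mol in the gas phase. C9 keeps its carbonyl oxygen in every drawn structure. For acetonitrile, the conductor-like model lowers the barrier by 2.0 kcal/mol; SMD lowers it by 2.8 kcal/mol. The chlorine stays on C7 in every drawn structure. For toluene, the conductor-like model lowers the barrier by 0.9 kcal/mol; SMD lowers it by 1.4 kcal/mol. In the conductor-like model the barrier comes out 1.1 kcal/mol lower in acetonitrile than in toluene. Charges are IAO charges. The labelled atoms are C3 and O4 of the aldehyde and C7 and C9 of the ketene, and at them C7-C3 and C9-O4 form while C7-C9 and C3-O4 drop to single bonds. The labelled atoms bear 0.11 e less charge, whatever its sign, at the transition state than at the reactant end of the path. In every 100 steps computed alike whose labelled atoms bear over 0.10 e less charge, signs aside, at the transition state, acetonitrile in the conductor-like model lowers the barrier in 31, raises it in 33 and leaves it about the same in 36: this step belongs to the 31 with the lower barrier; in SMD acetonitrile lowers this step's barrier.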